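`CC(=O)[N-:7]/[N+:1](C)=[N:5]/C.C[Se][CH:3]=[CH2:4]`

Two bonds have to be made, N5-C3 and N7-C4, and the reaction as drawn carries those labels: `CC(=O)[N-:7]/[N+:1](C)=[N:5]/C.C[Se][CH:3]=[CH2:4]>>C[Se][C@H:3]1[N:5](C)[N:1](C)[N:7](C(C)=O)[CH2:4]1`. The step drawn here, read from left to right, is a 1,3-dipolar cycloaddition of an azimine to an alkene. The azimine `C/[N:5]=[N+:1](\C)[N-:7]C(C)=O` is an open chain of three nitrogens. N7, at one end, carries a formal negative charge and an acetyl group. N1, in the middle, carries a formal positive charge and a methyl group, and it is double-bonded to N5, the other end of the chain, which has a methyl group of its own. The alkene `[CH2:4]=[CH:3][Se]C` is a methyl vinyl selenide: C3 carries the methylseleno group and one hydrogen, and C4 is the methylene end. N5-N1 drops to a single bond, and C3-C4 drops to a single bond. The product `C[Se][C@@H:3]1[CH2:4][N:7](C(C)=O)[N:1](C)[N:5]1C` is a five-membered ring with no formal charges, with N7, N1 and N5 in a row and C3 and C4 completing the ring; C3 is drawn as a stereocentre. The level is B3LYP-D3(BJ)/def2-SVP throughout, and the kind of energy is electronic; nothing was optimised in a solvent model: the gas-phase geometries are kept, and the energy in such a model is computed on them as they are; a barrier is counted from the separated molecules. The transition state computed for this step is the endo one. The barrier of this step is 6.5 kcal/mol in the gas phase, 8.8 kcal/mol in a conductor-like polarizable continuum model of toluene: the change of medium shifts the barrier by +2.3 kcal/mol. Across the 203 steps counted in this class, the same change of medium shifts the barrier by +2.3 kcal/mol in the median, and by +1.0 kcal/mol to +3.5 kcal/mol in eight of ten; this step, itself counted, lies within that span. With a further step of the class in view, to get the barrier in the conductor-like model of toluene, add 2.3 kcal/mol to the one in the gas phase; the margin that goes with the estimate is 1.3 kcal/mol (so far does the span reach from its median); such a margin leaves the continuum model's own error aside; the margin of this class is larger than half of its median shift (1.3 kcal/mol against 2.3 kcal/mol): in eight of ten counted steps the barrier shifts the same way, by +1.0 kcal/mol at one end and +3.5 kcal/mol at the other. For the step at hand, 6.5 kcal/mol plus 2.3 kcal/mol gives 8.8 kcal/mol, the very value computed in the conductor-like model of toluene, to the tenth; without the 2.3 kcal/mol of the rule the gap is 2.3 kcal/mol. This step's gas-phase barrier is better taken from ωB97M-V/def2-TZVP, which on the same geometries gives 14.2 kcal/mol.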